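`Br[C:8]([CH:7]=[CH2:9])=[CH2:3].O=C/[CH:6]=[CH:5]/Cl>>O=C[C@@H:6]1[CH2:3][C:8](Br)=[CH:7][CH2:9][C@H:5]1Cl`

`Br[C:8]([CH:7]=[CH2:9])=[CH2:3].CC/[CH:5]=[CH:6]/C=O>>CC[C@H:5]1[CH2:9][CH:7]=[C:8](Br)[CH2:3][C@@H:6]1C=O`

As drawn, from left to right, either reaction is a Diels-Alder reaction.

The two structures differ at one place: C5 carries a chlorine atom in the chloro member and an ethyl group in the ethyl member. One reactant in each drawing is the same diene, a butadiene with a bromine atom on C8; its carbon chain runs C3, C8, C7, C9, with double bonds at C8-C3 and C7-C9. Its partner is an unsaturated aldehyde in which the double bond C5-C6 carries the formyl group on C6 and, trans to it, the varied group on C5. In both members two bonds form, C9-C5 and C3-C6, and no bond breaks. C8-C3, C7-C9 and C5-C6 each drop to a single bond, and C7-C8 rises to a double bond. The varied group stands directly on a reacting atom: C5 is one end of the new bond C9-C5. Each product is a cyclohexene, a six-membered carbon ring of C3, C8, C7, C9, C5 and C6. Its double bond is C7-C8, with bromine on C8. The formyl group remains on C6, and C5 holds chlorine in the product of the chloro member and ethyl in that of the ethyl member. C5 and C6 are stereocentres as drawn.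

The barriers are told in electronic energy, in the gas phase; both levels are asked on one set of geometries, optimised at B3LYP-D3(BJ)/def2-SVP; at 1.0 kcal/mol or less a gap counts as too close to call; a barrier means, for both members, the height above the separated molecules. At M06-2X/def2-TZVP, the chloro member has a barrier of 17.4 kcal/mol and the ethyl member one of 18.8 kcal/mol; the chloro member's is the lower by 1.4 kcal/mol. At ωB97M-V/def2-TZVP one finds a barrier of 18.0 kcal/mol for the chloro member and of 19.4 kcal/mol for the ethyl member: the two lie 1.4 kcal/mol apart, and the chloro member has the lower barrier. The chloro member's barrier moves by +0.6 kcal/mol from M06-2X/def2-TZVP to ωB97M-V/def2-TZVP, the ethyl member's by +0.6 kcal/mol; the gap, the ethyl member's barrier less the chloro member's, stays at +1.4 kcal/mol: no move, to the tenth. With 3,577 pairs of 3,821 reactions of this class counted, barriers move by 0.8 kcal/mol in the median, gaps by 0.2 kcal/mol, each taken without its sign; in eight of ten pairs the gap moves by 0.3 kcal/mol at most; of the 1,957 pairs whose gap is called at M06-2X/def2-TZVP, the order is kept at ωB97M-V/def2-TZVP by 1,832, turned round by none and too close to call for 125; this pair is among those counted. Where a further pair of the class comes in, the gap at ωB97M-V/def2-TZVP is usually found within 0.3 kcal/mol of the gap at M06-2X/def2-TZVP; a barrier by itself moves by 0.8 kcal/mol in the median, at least twice as far as a gap (0.2 kcal/mol); these numbers are on the change of level alone, not on how true either level is. The gap of this pair moves by 0.0 kcal/mol, which lies within the 0.3 kcal/mol of eight in ten; the chloro member has the lower barrier at M06-2X/def2-TZVP and at ωB97M-V/def2-TZVP alike: the order holds.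

How often such an estimate holds was counted on some computed cases of the class; for further cases it may hold less often.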